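`O=C(C(F)(F)F)[C:1]1=[CH:5][CH:8]=[CH:2][CH2:10][S:6](=O)(=O)[CH2:7]1`

Sulfur S6 sits between two methylene carbons, C7 and C10, and carries two oxygens, as drawn here: `O=C(C(F)(F)F)[C:1]1=[CH:5][CH:8]=[CH:2][CH2:10][S:6](=O)(=O)[CH2:7]1>>O=C(C(F)(F)F)[C:1](/[CH:5]=[CH:8]\[CH:2]=[CH2:10])=[CH2:7].O=[S:6]=O`. The step drawn here, read from left to right, is a cheletropic loss of sulfur dioxide from a 2,7-dihydrothiepine 1,1-dioxide to a hexa-1,3,5-triene whose middle double bond is cis along the chain. Notes to self, left side first. The molecule there is one ring of seven atoms, six carbons and one sulfur. Going round from the sulfur, the ring runs through C7, C1, C5, C8, C2 and C10 and closes back on S6. C1 and C5 share a double bond, and so do C8 and C2. C7 is bonded to C1, and C1 carries the one group on the ring carbons other than hydrogen: a trifluoroacetyl group, a ketone carbonyl with a trifluoromethyl group on its other side. C2, the neighbour of C10, bears one hydrogen, as do C5 and C8. The right side holds two separate molecules. One is sulfur dioxide, S6 with its two oxygens and no carbon partner. The other is an open chain of six carbons in the order C7, C1, C5, C8, C2, C10, with methylene ends at C7 and C10 and the trifluoroacetyl group on C1. C10-S6 and C7-S6 break. No pair of atoms that is unbonded on the left is bonded on the right. C1-C7 rises to a double bond, and so do C8-C5 and C10-C2. C5-C1 drops to a single bond, as does C2-C8. Reaction energies are differences between the separate, relaxed molecules of the two sides; the energies are electronic, in the gas phase; the geometries come from B3LYP-D3(BJ)/def2-SVP and stay the same at both levels. This step's reaction energy is 16.7 kcal/mol at B3LYP-D3(BJ)/def2-SVP and 20.3 kcal/mol at B3LYP-D3(BJ)/def2-TZVP: the reaction energy shifts by +3.6 kcal/mol. For this class (137 counted steps), the same change of level shifts the reaction energy by +3.2 kcal/mol in the median, by +1.7 kcal/mol to +3.9 kcal/mol in eight of ten; among those counted, this step lies inside that span. For a further step in this class, add 3.2 kcal/mol to the value at B3LYP-D3(BJ)/def2-SVP, and the result estimates its reaction energy at B3LYP-D3(BJ)/def2-TZVP, give or take 1.5 kcal/mol, as far as that span reaches from the median; what the margin covers is the shift's spread among the counted steps, not the error of either level. On this step: 16.7 kcal/mol plus 3.2 kcal/mol gives 19.9 kcal/mol; at B3LYP-D3(BJ)/def2-TZVP the calculation gives 20.3 kcal/mol; 0.4 kcal/mol apart, inside the margin.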